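What actually happens, step by step, when this alcohol meets this carbonyl oxide?

Let us start at the reactant end of the path, with the drawing itself: `C1C[C:1](=[O+:7][O-:2])C1.Fc1ccccc1C[OH:8]>>Fc1ccccc1C[O:8][C:1]1([O:7][OH:2])CCC1`. As drawn, from left to right, this step is an addition of the O-H bond of a single water or alcohol molecule across a carbonyl oxide, computed in the gas phase.

Take the partners one at a time. The first holds a four-membered ring of carbon atoms. One ring atom, C1, carries a double bond to O7, and O7 is bonded in turn to O2; the drawing gives O7 a formal plus charge and O2 a formal minus charge. The second partner has a benzene ring with a fluorine atom on one carbon and a methylene group on the neighbouring carbon. That methylene group carries O8, and O8 carries the hydrogen H8.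

Now compare the two sides of the arrow. On the right, O8 is bonded to C1, and the former H8 stands on O2. So two bonds form, C1-O8 and O2-H8, and one breaks, O8-H8. Keep your eye on H8: it is the atom that changes partners, from O8 to O2. C1-O7 drops to a single bond, and O7 stays bonded to O2. The four-membered ring is there on both sides.

The drawing tells us which bonds change. It leaves open how high the way is and where the transition state stands, and for those we turn to the calculation. The path has a single stage. To read its numbers you need two conventions. First, unless something else is named, an energy here is an electronic energy at B3LYP-D3(BJ)/def2-SVP in the gas phase and a barrier is counted from the complex of the two partners. Second, bond orders are Wiberg bond orders in the IAO basis.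

Take C1-O8, O2-H8 and O8-H8 in the calculation: 25% into the stretch of the path in which the bonds change, the electronic energy at B3LYP-D3(BJ)/def2-SVP in the gas phase stands at 9.1 kcal/mol above the complex of the two partners; C1-O8 is 2.10 Å long (bond order 0.23), O2-H8 is 1.49 Å long (0.25), O8-H8 is 1.05 Å long (0.63).

Where does the transition state lie? The transition state comes at 34% of the stretch of the path in which the bonds change. Now take the bonds themselves: judged by how far the bond changes have come at the transition state, 29% on average (under 40% early, over 60% late), the transition state is early; the per cent of the stretch says where it lies on the way, which is another measure.

How high is that transition state? The calculation gives a 9.7 kcal/mol barrier in electronic energy above the complex of the two partners at B3LYP-D3(BJ)/def2-SVP in the gas phase. Beside it stands a 9.5 kcal/mol barrier in electronic energy above the complex of the two partners at ωB97M-V/def2-TZVP//B3LYP-D3(BJ)/def2-SVP in the gas phase.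

Then look again at C1-O8, O2-H8 and O8-H8: 95% into the stretch of the path in which the bonds change, the electronic energy at B3LYP-D3(BJ)/def2-SVP in the gas phase stands at 20.4 kcal/mol below the complex of the two partners; C1-O8 is 1.44 Å long (bond order 0.93), O2-H8 is 0.98 Å long (0.79), O8-H8 is 1.79 Å long (0.08). From the point at 95% of that stretch the energy has 10.1 kcal/mol yet to fall to the minimum at the product end of the path. The step has a reaction energy of -30.5 kcal/mol in electronic energy between the minima at the two ends of the path at B3LYP-D3(BJ)/def2-SVP in the gas phase.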